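`O=[C:7]=[CH2:5].N#C[C:9]#[CH:3]`

Which groups sit at the reacting atoms of this step, which bonds are new and which are lost, and what does the calculation give for the step as a whole?

A cyano group on C9 and a carbonyl oxygen on C7 are the groups at the reacting atoms of `O=[C:7]=[CH2:5].N#C[C:9]#[CH:3]>>N#C[C:9]1=[CH:3][CH2:5][C:7]1=O`. The step drawn here, read from left to right, is a [2+2] cycloaddition of a ketene with an alkyne to a cyclobutenone.

The left side holds two molecules. The ketene `O=[C:7]=[CH2:5]` joins C5, a methylene end, to C7 by a double bond. The alkyne `N#C[C:9]#[CH:3]` joins C9 to C3, which bears one hydrogen, by a triple bond. The right side is one molecule, `N#C[C:9]1=[CH:3][CH2:5][C:7]1=O`, with a four-membered ring of C9, C3, C5 and C7. Two bonds form and none breaks. The new bond C7-C9 links the carbonyl carbon to the carbon with the cyano group, and the new bond C5-C3 links the methylene carbon to the alkyne's terminal carbon. C5-C7 drops to a single bond. C9-C3 drops to a double bond, the one carbon-carbon double bond of the ring.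

Geometries, harmonic frequencies and energies are all computed at B3LYP-D3(BJ)/def2-SVP in the gas phase; the class is one in which two molecules become one; the two reaction energies told here are taken between the separate, relaxed molecules of the two sides, as the product side's energy less the reactant side's; free energies are for ideal gases at 298.15 K, each species at 1 atm. This step's reaction energy is -40.2 kcal/mol in electronic energy and -25.1 kcal/mol in free energy: a correction of +15.1 kcal/mol. The entropy term alone comes to +11.7 kcal/mol: the product is one molecule where two moved and turned freely, and that motion is now vibration; the remaining +3.4 kcal/mol of the correction comes from zero-point energy and thermal enthalpy. Over all 22,021 computed steps in which two molecules become one, whatever their class, none larger than 28 non-hydrogen atoms, the corrections centre on a median of +18.1 kcal/mol, with four in five between +16.1 kcal/mol and +19.7 kcal/mol; so a step of no known class is estimated by its electronic reaction energy plus 18.1 kcal/mol, with 2.0 kcal/mol as the margin. That count is mostly of cycloadditions, though, and a whole class of any kind can lie outside its margin, often at about 15 kcal/mol. In this class by itself 76 steps are counted: a median correction of +15.9 kcal/mol, with four in five from +15.0 kcal/mol to +17.3 kcal/mol; this step's own correction lies inside that range. To estimate the reaction energy in free energy of a further step of this class, add 15.9 kcal/mol to its electronic reaction energy and allow 1.4 kcal/mol, as far as that range reaches from the median; a margin here is on the correction alone, not on the reaction energy's own accuracy. Worked on this step, the rule by the count of molecules gives -22.1 kcal/mol; computed: -25.1 kcal/mol; 3.0 kcal/mol apart, outside the count's margin of 2.0 kcal/mol. By the class's median, -40.2 kcal/mol plus 15.9 kcal/mol, the estimate for this step is -24.3 kcal/mol: a gap of 0.8 kcal/mol to the computed -25.1 kcal/mol, inside the class's margin of 1.4 kcal/mol; here the class's rule comes nearer.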